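`c1cc([C:7](c2ccncc2)=[O+:5][O-:2])ccn1.[NH3:8]`

Carbon C7 carries two pyridine rings, each joined through the ring carbon opposite its nitrogen, and a double bond to O5. O5 bears a formal positive charge and is joined to the terminal oxygen O2, which bears a formal negative charge. The other reactant is ammonia, whose nitrogen N8 holds the hydrogen H8 among its three. The reaction as drawn is `c1cc([C:7](c2ccncc2)=[O+:5][O-:2])ccn1.[NH3:8]>>c1cc([C:7](c2ccncc2)([O:5][OH:2])[NH2:8])ccn1`. As drawn, from left to right, this step is an addition of an N-H bond across a carbonyl oxide. Two bonds form, C7-N8 and O2-H8, and one breaks, N8-H8. C7-O5 drops to a single bond. C7 thus passes from three neighbours to four, N8 keeps its two other hydrogens, and O2 ends as the terminal oxygen of a hydroperoxy group. The formal charges on O5 and O2 are gone on the product side, and both rings carry through unchanged as drawn. The drawing fixes which bonds change and leaves open where the transition state lies and in what order the bonds move.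

Unless the sentence names something else, read every energy as electronic energy at B3LYP-D3(BJ)/def2-SVP in the gas phase and every barrier as measured from the complex of the two partners. The charges are IAO charges and the bond orders are of Wiberg's kind, in the IAO basis. C7 and N8 are the atoms to watch, and with them O2 and H8. 2% of the way along the stretch of the path in which the bonds change, the electronic energy at B3LYP-D3(BJ)/def2-SVP in the gas phase lies 2.7 kcal/mol above the complex of the two partners; C7-N8 measures 2.39 Å (bond order 0.12), O2-H8 measures 2.03 Å (0.05), N8-H8 measures 1.03 Å (0.87).

Where on the way does the transition state lie? The transition state is reached at 41% of the stretch of the path in which the bonds change. Judged by how far the bond changes have come at the transition state, 23% on average (under 40% early, over 60% late), the transition state is early; the per cent of the stretch says where it lies on the way, which is another measure. The height of that saddle point is a barrier of 5.8 kcal/mol in electronic energy above the complex of the two partners at B3LYP-D3(BJ)/def2-SVP in the gas phase. Beside it stands a barrier of 4.8 kcal/mol in electronic energy above the complex of the two partners at ωB97M-V/def2-TZVP//B3LYP-D3(BJ)/def2-SVP in the gas phase.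

Do the bonds change together or one after the other? Along the path O2-H8 and N8-H8 change together. Along the path the bonds change in one stage. How far has each bond come at the transition state? At the transition state, C7-N8 is further along than O2-H8, and at the transition state, C7-N8 is further along than N8-H8. N8-H8 and O2-H8 are about equally far along at the transition state. The same bonds can also be followed over the stretch as a whole. C7-N8 has made half of its change by 50% of the stretch of the path in which the bonds change. O2-H8 has made half of its change by 66% of that stretch. N8-H8 has made half of its change by 67% of that stretch.

The bond to look at next is N8-H8, with O2-H8 and C7-N8 beside it. 98% of the way along the stretch of the path in which the bonds change, the electronic energy at B3LYP-D3(BJ)/def2-SVP in the gas phase lies 26.6 kcal/mol below the complex of the two partners; C7-N8 measures 1.49 Å (bond order 0.98), O2-H8 measures 0.99 Å (0.74), N8-H8 measures 1.76 Å (0.13). The path goes on beyond the point at 98% of that stretch: the energy there is still 3.3 kcal/mol above the minimum at the product end of the path. The step comes with a reaction energy of -29.9 kcal/mol in electronic energy between the minima at the two ends of the path at B3LYP-D3(BJ)/def2-SVP in the gas phase.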